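What can be read off the drawing before any energy is asked for? In `C[CH:7]1[C:3]2(C)[O:8]C[C:1]12O` three labelled carbons, C1, C3 and C7, make up a three-membered ring. C7 carries a methyl group and a hydrogen. C3 carries a methyl group and the ring oxygen O8. C1 carries a hydroxyl group and a methylene group, and that methylene leads back to O8, so a four-membered ring containing oxygen shares the C3-C1 bond with the three-membered one.

Which bonds have to go to reach `C/[CH:7]=[C:1](\O)C/[O+:8]=[C-:3]/C`? C3-C1 breaks and C3-C7 breaks. C1-C7 rises to a double bond, with the hydroxyl group still on C1, and C3-O8 also rises to a double bond. C3 keeps its methyl group and O8, and is drawn with a negative formal charge next to a positive one on O8. Both rings of the reactant are opened in this one step. At the saddle point, three of the four labelled atoms form a ring, and a bond that changes lies outside it.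

How high is the climb, and how does its value depend on the level that is asked? A convention has to be fixed beforehand: barriers are counted from the minimum at the reactant end of the path; unless something else is named they are given in electronic energy, in the gas phase, at B3LYP-D3(BJ)/def2-SVP.

What does the dispersion term do here? The comparison shows that at B3LYP-D3(BJ)/def2-SVP, in electronic energy, the D3(BJ) dispersion term moves the barrier, counted from the minimum at the reactant end of the path, by 0.0 kcal/mol, which counts as about the same.

What does each of the two triple-zeta levels do to the number? On the same geometries, in electronic energy in the gas phase, the change from B3LYP-D3(BJ)/def2-SVP to M06-2X/def2-TZVP//B3LYP-D3(BJ)/def2-SVP raises the barrier, counted from the minimum at the reactant end of the path, by 5.3 kcal/mol. For the remaining level, in electronic energy in the gas phase, the change from B3LYP-D3(BJ)/def2-SVP to ωB97M-V/def2-TZVP//B3LYP-D3(BJ)/def2-SVP raises the barrier, counted from the minimum at the reactant end of the path, by 4.3 kcal/mol.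

What, then, are the barriers themselves? Level by level, on the geometries optimised at B3LYP-D3(BJ)/def2-SVP, the saddle point's and those of the minima on both sides, the barrier in electronic energy above the minimum at the reactant end of the path in the gas phase comes to 46.1 kcal/mol at B3LYP-D3(BJ)/def2-SVP, 46.0 kcal/mol at B3LYP/def2-SVP, 51.4 kcal/mol at M06-2X/def2-TZVP and 50.4 kcal/mol at ωB97M-V/def2-TZVP.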